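`C/[C:5](C1OCCO1)=[S+:8]\[O-:2].N#CC[C:1]#[CH:4]`

What happens to the barrier of this ring closure when the group on the alkyne is changed, and which other quantity changes along with it?

One position varies, the group on C1, and five groups are tried there: cyanomethyl, methyl, hydroxymethyl, trifluoromethyl and difluoromethyl. Let us read one member slowly, the cyanomethyl one, as drawn: `C/[C:5](C1OCCO1)=[S+:8]\[O-:2].N#CC[C:1]#[CH:4]>>C[C@:5]1(C2OCCO2)[S:8][O:2][CH:4]=[C:1]1CC#N`. The same numbers name the same reacting atoms in all five members, so it pays to learn them once.

The partner that stays the same throughout is `C/[C:5](=[S+:8]\[O-:2])C1OCCO1`. Its working part is a chain of three atoms: C5, joined by a double bond to a positively charged S8, and S8 joined to a negatively charged O2. C5 also carries a methyl group and a ring of five atoms, two of them oxygen. Both of these are drawn unchanged on the two sides of the reaction.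

The other partner in this member is `N#CC[C:1]#[CH:4]`. C1 and C4 are the two carbons of its triple bond. C4 carries a hydrogen, and C1 carries the group that varies.

Now look at what must change. The two ends of the chain each meet one end of the triple bond. Two bonds form: C5-C1 and O2-C4. C5-S8 drops to a single bond, and C1-C4, a triple bond in the reactant, is drawn as a double bond in the product `C[C@:5]1(C2OCCO2)[S:8][O:2][CH:4]=[C:1]1CC#N`. The formal charges on S8 and O2 are gone from the drawn product. Walk round its new ring and you pass from C5 to S8, to O2, to C4, to C1, and back to C5. C5 now has four different neighbours: its methyl carbon, the ring carbon between two oxygens, S8 and C1. C4 keeps its hydrogen, and C1 keeps its group. In all five members the reacting atoms form a ring of five atoms at the transition state.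

What differs, then? The other four partners are `[CH:4]#[C:1]C`, `[CH:4]#[C:1]CO`, `[CH:4]#[C:1]C(F)(F)F` and `[CH:4]#[C:1]C(F)F`, given in the order methyl, hydroxymethyl, trifluoromethyl, difluoromethyl. In every member the atom bonded to C1 is a carbon outside the new ring. Call it the outer carbon. It stands one bond from C1, the atom that takes up C5, and two bonds from C4, the atom that takes up O2.

The differences all sit on that outer carbon. In the methyl member it bears three hydrogens. In the hydroxymethyl member it bears a hydroxyl oxygen and two hydrogens, and in the cyanomethyl member it bears the carbon of a cyano group and two hydrogens. In the difluoromethyl member it bears two fluorines and one hydrogen, and in the trifluoromethyl member it bears three fluorines. As drawn, the five make three sets: hydrogens alone in one member, a hydroxyl or cyano group in two, and fluorine in two. All five share the ring size and the atoms that take up the new bonds.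

How high is the climb for each group? Unless something else is named, an energy here is an electronic energy at ωB97M-V/def2-TZVP on geometries from B3LYP-D3(BJ)/def2-SVP in the gas phase and a barrier is counted from the separated molecules. In the calculation, in rising order of the barrier in electronic energy above the separated molecules at ωB97M-V/def2-TZVP//B3LYP-D3(BJ)/def2-SVP in the gas phase: the trifluoromethyl member, 19.8 kcal/mol; the difluoromethyl member, 21.3 kcal/mol; the hydroxymethyl member, 23.9 kcal/mol, and the cyanomethyl member, 24.4 kcal/mol, about the same; the methyl member, 27.3 kcal/mol. The five members span a range of 7.5 kcal/mol between the lowest and the highest value of the barrier in electronic energy above the separated molecules at ωB97M-V/def2-TZVP//B3LYP-D3(BJ)/def2-SVP in the gas phase in the series.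

Now we look for a companion to that order, one quantity at a time. Start with the reaction energy, taken from the two reactants to the product. On the computed energies, in rising order of the reaction energy in electronic energy between the separate, relaxed molecules of the two sides at ωB97M-V/def2-TZVP//B3LYP-D3(BJ)/def2-SVP in the gas phase: the trifluoromethyl member, -60.2 kcal/mol; the difluoromethyl member, -57.0 kcal/mol; the hydroxymethyl member, -55.9 kcal/mol; the cyanomethyl member, -54.5 kcal/mol; the methyl member, -49.9 kcal/mol.

Does the reaction energy go along with the barrier here?

Among the five members, in every pair that differs in both, the lower barrier in electronic energy above the separated molecules at ωB97M-V/def2-TZVP//B3LYP-D3(BJ)/def2-SVP in the gas phase goes with the lower reaction energy between the separate, relaxed molecules of the two sides.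

Next comes C5-C1, the new bond at the carbon that bears the varied group. For the optimised structures, in rising order of the length of C5-C1 at the transition state: the methyl member, 2.24 Å, and the cyanomethyl member, 2.25 Å, and the hydroxymethyl member, 2.25 Å, about the same; the difluoromethyl member, 2.31 Å; the trifluoromethyl member, 2.36 Å.

Does this distance go along with the barrier here?

Among the five members, in every pair that differs in both, the lower barrier in electronic energy above the separated molecules at ωB97M-V/def2-TZVP//B3LYP-D3(BJ)/def2-SVP in the gas phase goes with the longer C5-C1 distance at the transition state; in two further pairs the barrier differs though that distance does not.

Now take O2-C4, the new bond at the carbon that carries the hydrogen. In the computed geometries, in rising order of the length of O2-C4 at the transition state: the trifluoromethyl member, 2.01 Å; the difluoromethyl member, 2.06 Å; the cyanomethyl member, 2.11 Å, and the methyl member, 2.12 Å, and the hydroxymethyl member, 2.13 Å, about the same.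

And does this distance go along with the barrier?

Among the five members, in every pair that differs in both, the lower barrier in electronic energy above the separated molecules at ωB97M-V/def2-TZVP//B3LYP-D3(BJ)/def2-SVP in the gas phase goes with the shorter O2-C4 distance at the transition state; in two further pairs the barrier differs though that distance does not.

How far has each new bond come at the saddle point? Bond orders are Wiberg bond orders in the IAO basis, at B3LYP-D3(BJ)/def2-SVP. The transition state is early in all five members.

Begin with the three members whose outer carbon carries two or three hydrogens. C5-C1 has made 34% of its change in bond order at the transition state of the cyanomethyl member, and O2-C4 has made 30% of its change in bond order. C5-C1 has made 34% of its change in bond order at the transition state of the methyl member, and O2-C4 has made 30% of its change in bond order. C5-C1 has made 34% of its change in bond order at the transition state of the hydroxymethyl member, and O2-C4 has made 29% of its change in bond order.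

Now turn to the two members with fluorine on that carbon. C5-C1 has made 28% of its change in bond order at the transition state of the trifluoromethyl member, and O2-C4 has made 32% of its change in bond order. O2-C4 and C5-C1 are about equally far along at the transition state of the trifluoromethyl member. C5-C1 has made 30% of its change in bond order at the transition state of the difluoromethyl member, and O2-C4 has made 31% of its change in bond order. O2-C4 and C5-C1 are about equally far along at the transition state of the difluoromethyl member.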